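At the reactant end of the path, two molecules stand apart in the drawing: the sulfine `O=C(/C=[S+]/[O-])C(F)(F)F` and the alkyne `C#CCCCC`. The change to be followed is `O=C(C(F)(F)F)/[CH:5]=[S+:8]/[O-:7].CCCC[C:6]#[CH:9]>>CCCC[C:6]1=[CH:9][C@@H:5](C(=O)C(F)(F)F)[S:8][O:7]1`. The step drawn here, read from left to right, is a 1,3-dipolar cycloaddition of a sulfine (a thiocarbonyl oxide) to an alkyne. This sulfine has two forms, and this step starts from the one with the larger group on carbon across from the oxygen; its barrier and reaction energy count from that form alone.

The labels carry the argument, and they are worth reading off one at a time. C5 bears one hydrogen and a carbonyl group, whose carbon in turn carries a trifluoromethyl group. C5 is joined by a double bond to S8, and S8, with a formal positive charge, is joined to O7, with a formal negative charge. These three atoms form the chain that reacts on the sulfine side. On the other side stands a triple bond between C6 and C9: C9 is the terminal carbon and bears a hydrogen, while C6 bears the butyl chain.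

As drawn, two bonds form, C5-C9 and O7-C6. C5 is thus tied to the terminal carbon of the alkyne, and O7 to the carbon that bears the butyl chain. The product as drawn holds a ring of five atoms, with S8 and O7 side by side in it and a double bond between C6 and C9. C5-S8 drops to a single bond, and C9-C6 goes from a triple to a double bond. The formal charges on S8 and O7 are gone from the drawing. The carbonyl group with its trifluoromethyl group stays on C5, and the butyl chain stays on C6.

For the energies that come next, unless something else is named, barriers are counted from the complex of the two partners and given in electronic energy, in the gas phase, at B3LYP-D3(BJ)/def2-SVP. Throughout, the charges are IAO charges and the bond orders are of Wiberg's kind, in the IAO basis.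

The pairs to watch are C5 with C9 and O7 with C6. 4% of the way along the stretch of the path in which the bonds change, the electronic energy at B3LYP-D3(BJ)/def2-SVP in the gas phase lies 10.7 kcal/mol above the complex of the two partners; C5-C9 measures 2.59 Å (bond order 0.07), O7-C6 measures 2.54 Å (0.06).

How high is the pass between the two ends of the path? The calculation gives a barrier of 18.4 kcal/mol in electronic energy above the complex of the two partners at B3LYP-D3(BJ)/def2-SVP in the gas phase, and beside it stands a barrier of 26.7 kcal/mol in electronic energy above the complex of the two partners at ωB97M-V/def2-TZVP//B3LYP-D3(BJ)/def2-SVP in the gas phase.

Where on the stretch does the transition state lie? The transition state is reached at 38% of the stretch of the path in which the bonds change.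

How far have the two forming bonds come at that point? Early or late is judged here by the bond orders: on average the two forming bonds have come 31% of their way at the transition state (early under 40%, late over 60%), which makes it early; the place on the way, in per cent of the stretch, is a second measure. The path has a single stage.

The same four atoms, C5, C9, O7 and C6, are the ones to read again. 96% of the way along the stretch of the path in which the bonds change, the electronic energy at B3LYP-D3(BJ)/def2-SVP in the gas phase lies 35.1 kcal/mol below the complex of the two partners; C5-C9 measures 1.58 Å (bond order 0.96), O7-C6 measures 1.48 Å (0.96). At 96% of that stretch the path is not yet at its end: the energy there lies 20.0 kcal/mol above the minimum at the product end of the path. The calculation finds a reaction energy that comes to -55.1 kcal/mol in electronic energy between the minima at the two ends of the path at B3LYP-D3(BJ)/def2-SVP in the gas phase. The def2-SVP basis is too small for the bonds of oxidised sulfur. B3LYP-D3(BJ)/def2-SVP puts this step's reaction energy too low: on the same geometries ωB97M-V/def2-TZVP gives -47.7 kcal/mol.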